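Start with the groups in the drawing, `O=C[N:6]1C[CH:8]([OH:7])[CH2:1]1>>O=C[N:6]1C[C@@H:8]1[CH2:1][OH:7]`: which ones sit on the reacting atoms? In this step, as in every member of its class, a carbon-nitrogen bond forms, a carbon-oxygen bond forms, a carbon-nitrogen bond breaks and a carbon-oxygen bond breaks; the members are steps that start from one molecule, all from two public data sets and recomputed here. The class takes in which changing bonds share an atom and leaves out all else in a structure; in size the members go up to 10 non-hydrogen atoms.

You find a formyl group on N6, and that nitrogen is part of a saturated ring of four atoms, running from N6 through an unlabelled methylene to C8 and C1 and back to N6. C8 carries one hydrogen and a hydroxyl group, whose oxygen is O7. C1 is a ring methylene, bonded to both N6 and C8. What has to change? Look at the nitrogen N6 and the oxygen O7, and at the two carbons they are attached to. O7-C8 breaks and N6-C1 breaks; C8-N6 forms and O7-C1 forms. Which atoms take part at the saddle point? N6, C8, O7 and C1 make up a ring of four atoms there. And what is new in the product? A ring of three atoms, made of N6, C8 and the unlabelled methylene. C8 now bears a hydroxymethyl group outside that ring, made of C1 and O7, and is drawn with a defined configuration.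

Counted from the minimum at the reactant end of the path: electronic energies, gas phase, geometries from B3LYP-D3(BJ)/def2-SVP throughout. From B3LYP/def2-SVP to B3LYP-D3(BJ)/def2-SVP this step's barrier goes from 92.2 kcal/mol to 92.1 kcal/mol: by -0.1 kcal/mol. Its class, 107 steps computed alike, has a median of -0.2 kcal/mol for that change, with eight of ten from -0.8 kcal/mol to +0.3 kcal/mol: this step lies inside that span. A small median move, -0.2 kcal/mol: the allowance is what to mind; the barrier at B3LYP-D3(BJ)/def2-SVP of a next step computed alike is estimated by its barrier at B3LYP/def2-SVP with the class's median added, give or take 0.6 kcal/mol: in the class itself that held for eight of ten or more of the steps. This step's own barriers, 92.2 kcal/mol at B3LYP/def2-SVP and 92.1 kcal/mol at B3LYP-D3(BJ)/def2-SVP, differ by 0.1 kcal/mol; the class's median added gives a sum of 92.0 kcal/mol, 0.1 kcal/mol away: within the allowance. This step belongs to the 107 steps counted.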